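Which bonds between the labelled atoms have to be made, and which broken, in `[Cl:9][C:8][Cl:7].C1COC(C[C:4]#[CH:3])O1>>C1COC(C[C:4]2=[CH:3][C@@:8]2([Cl:9])[Cl:7])O1`?

The step drawn here, read from left to right, is an addition of a singlet carbene to an alkyne (a cyclopropene forms). Two bonds form, C8-C3 and C8-C4. C3-C4, a triple bond on the left, drops to a double bond on the right. No bond is drawn as breaking.

What are the two molecules on the left? One is dichlorocarbene, `[Cl:9][C:8][Cl:7]`, whose carbon C8 is the atom that gains both new bonds. The other is `[CH:3]#[C:4]CC1OCCO1`, a terminal alkyne with C3 as its end carbon and a five-membered dioxolane ring at the far end of its chain.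

What stands on the right? There is one molecule, `[Cl:9][C:8]1([Cl:7])[CH:3]=[C:4]1CC1OCCO1`. A three-membered ring of C3, C4 and C8 has closed, and the double bond C3-C4 lies inside that ring.

What sits at the reacting atoms, on either side of the arrow? C3 bears one hydrogen. C4 bears a methylene group, and this methylene links to the ring carbon between the two oxygens of the dioxolane. C8 bears the two chlorine atoms Cl7 and Cl9.

The two levels differ in how the energy is computed, not in the structures: the geometries are those of B3LYP-D3(BJ)/def2-SVP; each reaction energy is taken between the separate, relaxed molecules of the two sides; electronic energies in the gas phase are used throughout.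

For this step the calculation gives a reaction energy of -75.2 kcal/mol at B3LYP-D3(BJ)/def2-SVP and of -65.3 kcal/mol at B3LYP-D3(BJ)/def2-TZVP, a shift of +9.9 kcal/mol.

For this class (239 counted steps), the median shift is +8.1 kcal/mol and eight of ten fall between +6.8 kcal/mol and +9.2 kcal/mol; this step, one of those counted, lies over that span.

For a further step of this class, its reaction energy at B3LYP-D3(BJ)/def2-SVP plus 8.1 kcal/mol stands for the one at B3LYP-D3(BJ)/def2-TZVP; 1.3 kcal/mol is the margin, as far as that span reaches from the median; the margin tells how well the one level can stand in for the other in this class, not how accurate either is.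

For this step the rule yields -75.2 kcal/mol plus 8.1 kcal/mol, that is -67.1 kcal/mol, against -65.3 kcal/mol at B3LYP-D3(BJ)/def2-TZVP; the two values lie 1.8 kcal/mol apart, outside the margin.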